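`C[c:5]1c(=O)o[cH:9][cH:7][cH:6]1.CO[C:2]#[CH:1]>>CO[C:2]1=[CH:1][C@H:9]2OC(=O)[C@:5]1(C)[CH:6]=[CH:7]2`

`C[c:5]1c(=O)o[cH:9][cH:7][cH:6]1.CS[C:2]#[CH:1]>>CS[C:2]1=[CH:1][C@@H:9]2OC(=O)[C@@:5]1(C)[CH:6]=[CH:7]2`

The two reactions drawn here belong to one class: read from left to right, each is a Diels-Alder reaction of a 2-pyrone with an alkyne.

The single change between the two structures is the group on C2: the methoxy member carries a methoxy group there, the methylthio member a methylthio group. That group sits directly on an atom that takes on a new bond. C2 is one carbon of a terminal alkyne, and C1, the other alkyne carbon, carries hydrogen. The pyrone is the same molecule in both reactions. It is a six-membered ring holding one ring oxygen, with a carbonyl carbon bonded to that oxygen. C5 carries a methyl group and is bonded to the carbonyl carbon. C9 carries hydrogen and is bonded to the ring oxygen. C6 and C7 link C5 to C9. In both the methoxy member and the methylthio member, two bonds form, C5-C2 and C9-C1, and no bond breaks. C6-C7 rises to a double bond, C5-C6 drops to a single bond, and C7-C9 drops to a single bond. C2-C1, triple in the alkyne, is a double bond in the product. Each product is a bridged bicyclic lactone with C5 and C9 as bridgeheads. Three two-atom bridges link them: C2-C1, C6-C7, and the carbonyl carbon with the ring oxygen. The methyl group stays on C5, and the varied group stays on C2.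

The barriers are told in electronic energy, all of them at B3LYP-D3(BJ)/def2-SVP; each structure is the one optimised in the gas phase, and the solvent model is laid on it by a single point; which barrier is the lower is said only for gaps over 1.0 kcal/mol; a barrier means, for both members, the height above the separated molecules.

For the methoxy member the barrier in the gas phase is 17.6 kcal/mol, for the methylthio member it is 15.2 kcal/mol: the methylthio member has the lower one, by 2.4 kcal/mol.

The methoxy member comes to a barrier of 18.8 kcal/mol in a conductor-like polarizable continuum model of acetonitrile, the methylthio member to one of 17.0 kcal/mol, a gap of 1.8 kcal/mol with the methylthio member as the lower.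

Going from the gas phase to the conductor-like model of acetonitrile, the barrier of the methoxy member moves by +1.2 kcal/mol, that of the methylthio member by +1.8 kcal/mol; taken as the methylthio member's barrier less the methoxy member's, the gap is -2.4 kcal/mol in the gas phase and -1.8 kcal/mol in the conductor-like model of acetonitrile, a move of 0.6 kcal/mol.

With 533 pairs of 315 reactions of this class counted, a gap moves by 0.5 kcal/mol in the median where a barrier moves by 1.2 kcal/mol (sizes alone), and by 0.9 kcal/mol or less in eight pairs of ten; counted over the 344 pairs whose gap is called in the gas phase: the same order in the conductor-like model of acetonitrile in 308, the other order in none, too close to call in 36; this pair is among those counted.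

Should a further pair of this class come up, the estimate of the gap in the conductor-like model of acetonitrile is the gap in the gas phase, to within 0.9 kcal/mol in eight cases of ten; a barrier by itself moves by 1.2 kcal/mol in the median, at least twice as far as a gap (0.5 kcal/mol); none of these numbers says how accurate the continuum model is.

This pair's own move of the gap, 0.6 kcal/mol, lies within the 0.9 kcal/mol of eight in ten; the pair's order holds: the methylthio member has the lower barrier in the gas phase and in the conductor-like model of acetonitrile.

How often such an estimate holds was counted on some computed cases of the class; for further cases it may hold less often.

On the same geometries the more reliable ωB97M-V/def2-TZVP gives gas-phase barriers of 22.2 kcal/mol for the methoxy member and 23.1 kcal/mol for the methylthio member. By those values the two barriers are too close to rank. In acetonitrile, by the same solvent shifts as above, they become 23.4 kcal/mol for the methoxy member and 24.9 kcal/mol for the methylthio member, so there the methoxy member has the lower barrier, the reverse of the order found above.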